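Notes to self, starting from the drawing, with the groups around the reacting atoms in view: `CC(=O)O[C:8](=[CH2:9])[CH2:7][N+:4](C)(C)[O-:6]>>CC(=O)O[C:8]([CH2:9][O:6][N:4](C)C)=[CH2:7]`.

As drawn, from left to right, this step is a [2,3]-Meisenheimer rearrangement of an allylic amine oxide.

Left side first. C7 is a methylene carbon joined to N4 and C8. N4 carries the formal positive charge, two methyl groups and O6, and O6 carries the formal negative charge. C8 is an alkene carbon bearing an acetoxy group through the ester oxygen, and its double bond runs to C9, a terminal methylene carbon. That puts the acetoxy group on the middle carbon of the three-carbon unit C7, C8, C9, with nitrogen on one end of the unit and the other end open.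

Now the bond changes. One bond forms and one breaks: C9-O6 forms, and C7-N4 breaks. Inside the three-carbon unit, C9-C8 drops to a single bond and C8-C7 rises to a double bond. The product carries no formal charges: C9 now bears O6, N4 holds its two methyl groups and O6, and C7 is a terminal methylene carbon.

The two barriers told here count from the reactant at its lowest located minimum; in this class one molecule passes through the saddle point; all at B3LYP-D3(BJ)/def2-SVP in the gas phase, the geometries and harmonic frequencies too.

No vibration is ever at rest; what all of them keep at absolute zero is the zero-point energy, and its change enters the barrier.

-2.0 kcal/mol: that is the correction of this step, whose barrier is 15.7 kcal/mol in electronic energy and 13.7 kcal/mol with zero-point energy.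

The corrections of 91 counted steps of the class have a median of -1.5 kcal/mol; four fifths lie from -1.9 kcal/mol to -0.9 kcal/mol; the step told here lies under that range.

Once 1.5 kcal/mol was taken off, the electronic barrier came within the margin, 0.6 kcal/mol, of the barrier with zero-point energy in at least four of five counted steps; estimate a further step likewise.

Tried on this step: 15.7 kcal/mol with 1.5 kcal/mol taken off comes to 14.2 kcal/mol; the calculation gives 13.7 kcal/mol: 0.5 kcal/mol off, inside the margin; the margin is the greater distance from the median to an end of the range, so a step past the end nearer the median may still fall inside it. B3LYP-D3(BJ)/def2-SVP puts this step's electronic barrier too low: on the same geometries ωB97M-V/def2-TZVP gives 27.2 kcal/mol.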